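What happens to the bonds in `C#[C:4]/[C:3](N)=[C:8](/C)[C:2](C)=O>>C#[C:4][C:2](C)=O.C[C:8]#[C:3]N`, and what barrier do two kinds of calculation give for this step?

The bonds to be made and broken are these: C2-C4 forms, while C2-C8 and C3-C4 break, and C3-C8 changes its order. By its class are meant the steps of two public data sets, computed anew, that share its pattern of bonds formed, broken and changed in order between the same elements.

Start with the reactant, `C#[C:4]/[C:3](N)=[C:8](/C)[C:2](C)=O`. It is an open chain built around one carbon-carbon double bond, C3-C8, and both carbons of that double bond carry two groups. C3 bears an amino group and an ethynyl group, attached through C4. C8 bears a methyl group and an acetyl group, attached through its carbonyl carbon, C2. As drawn, the ethynyl group on C3 and the acetyl group on C8 stand on the same side of the double bond, and the amino group and the methyl group stand on the other side. C4 is the inner carbon of the carbon-carbon triple bond, and the outer carbon of that triple bond carries one hydrogen. Besides its bond to C8, C2 carries a methyl group and the carbonyl oxygen.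

This one molecule comes apart into two. At the saddle point, the reacting atoms C2, C3, C4 and C8 form a ring of four atoms. One product is `C#[C:4][C:2](C)=O`: the new bond C2-C4 joins the carbonyl carbon to the ethynyl group, and C2 now bears that group in place of C8. The other product is `C[C:8]#[C:3]N`: C3-C8 rises to a triple bond, with the amino group on C3 and the methyl group on C8.

Gas phase, electronic energies, barriers from the minimum at the reactant end of the path; the geometries come from B3LYP-D3(BJ)/def2-SVP. This step's barrier is 93.5 kcal/mol at M06-2X/def2-TZVP and 91.9 kcal/mol at ωB97M-V/def2-TZVP: it moves by -1.6 kcal/mol. The class's own record, 64 steps computed alike: a median move of -0.1 kcal/mol, eight of ten from -2.3 kcal/mol to +1.7 kcal/mol: this step lies inside that span. Between M06-2X/def2-TZVP and ωB97M-V/def2-TZVP the class's median move is small, -0.1 kcal/mol: on a next step of this class computed alike it is the allowance that counts: 2.2 kcal/mol around the barrier at M06-2X/def2-TZVP with the median added, as in eight of ten or more of these steps. For this step the sum is 93.4 kcal/mol and the barrier at ωB97M-V/def2-TZVP 91.9 kcal/mol: 1.5 kcal/mol apart, within the allowance; taken as it is, the barrier at M06-2X/def2-TZVP misses that at ωB97M-V/def2-TZVP by 1.6 kcal/mol; this step is one of the 64 steps counted.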